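The forecaster could see the two drawn structures, the list of bonds that change, and the method to be used; no energy, no length and no bond order was in view. What the drawings show is plain enough. The starting material `O=[C:3]1CO[CH2:9][CH2:6]1` is a five-membered ring holding one oxygen atom and a ketone carbon, C3. In the product `O=[CH:3]CO[CH:9]=[CH2:6]` the ring is open. C3-C6 breaks, C9-H9 breaks, C3-H9 forms, and C6-C9 rises to a double bond. C3 ends as an aldehyde carbon, and C9, still attached to the ether oxygen, ends as one end of a vinyl group. The reacting atoms C3, C6, C9 and H9 make a ring of four.

The forecaster reasoned that a hydrogen handed across the very bond that is being cut, in so tight a loop, should be costly, since the orbitals could not line up well. It thought the ether oxygen on C9 and the carbonyl group at C3 would help the transfer only somewhat. It argued that the carbon-carbon bond and the carbon-hydrogen bond would both be largely gone at the top while the new bond had paid back only part, so the barrier was expected to be very high. For the geometry, the forecaster pictured C3-C6 stretched well away from its starting length, and it expected C3-H9 to be still fairly long. With breaking and making both thought to be at a like stage, the transition state should sit in the middle of the path.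

Now to the optimised saddle point, which has a single imaginary frequency of 987i cm-1. The hydrogen comes up as the opening question. H9 starts from a C9-H9 distance of 1.11 Å at the reactant end of the path, and the saddle point shows a C3-H9 distance of 1.31 Å at the transition state and a C9-H9 distance of 1.80 Å. On the new bond to hydrogen, the forecast of 1.45 Å for C3-H9 was 0.14 Å too long, which counts as a hit. The ring bond is the next thing to look at. It begins with a C3-C6 distance of 1.53 Å at the reactant end of the path, and the computed structure at the top has a C3-C6 distance of 1.59 Å at the transition state. The forecast of 2.15 Å for C3-C6 was 0.56 Å too long.

How far has each bond come? A word on definitions is needed here: the bond orders are of Wiberg's kind, in the IAO basis and the charges are IAO charges, at B3LYP-D3(BJ)/def2-SVP. By that count, C3-H9 has made 65% of its change in bond order at the transition state, and C9-H9 has made 74% of its change in bond order. For the carbon-carbon bond, C3-C6 has made 10% of its change in bond order. That bond is far less broken at the top than the forecaster expected. The motion at the top tells the same kind of thing for the ring bond: C3-C6 makes up 1% of the stretching of the three forming and breaking bonds in the imaginary mode. Over the set, the three forming and breaking bonds have made 50% of their change in bond order on average at the transition state. As to where the saddle point lies, the blind forecast that the transition state would be central holds: the transition state is central.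

That leaves the height of the climb. For the energies, the level is M06-2X/def2-TZVP//B3LYP-D3(BJ)/def2-SVP in the gas phase and the energies are given in electronic energy, unless something else is named; a barrier is counted from the minimum at the reactant end of the path. The calculation gives an 82.7 kcal/mol barrier in electronic energy above the minimum at the reactant end of the path at M06-2X/def2-TZVP//B3LYP-D3(BJ)/def2-SVP in the gas phase. Set against that figure, the blind forecast of 78.0 kcal/mol for the barrier in electronic energy above the minimum at the reactant end of the path at M06-2X/def2-TZVP//B3LYP-D3(BJ)/def2-SVP in the gas phase was 4.7 kcal/mol too low.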